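`C/[C:7](=[N:5]/[CH:1]=[CH:8]/O)[C:4](N)=O`

A methyl group and a primary amide sit on C7, a hydroxyl group sits on C8, and the chain between these two carbons runs through N5 and C1: `C/[C:7](=[N:5]/[CH:1]=[CH:8]/O)[C:4](N)=O>>C[C-:7]=[N+:5]=[CH:1][CH:8](O)[C:4](N)=O`. The steps classed with this one are steps that start from one molecule, taken from a public data set and computed anew; they share one pattern of bonds with it: a carbon-carbon bond forms, a carbon-carbon bond breaks, a carbon-nitrogen single bond becomes a double bond and a carbon-carbon double bond becomes a single bond. The class takes in which changing bonds share an atom and leaves out all else in a structure; in size the members go up to 9 non-hydrogen atoms. The starting molecule is an open chain. Its four atoms C7, N5, C1 and C8 run double bond, single bond, double bond, and C1 and C8 each carry one hydrogen. C4 is the carbonyl carbon of the amide and also bears the oxygen and the amino group. In this step C4 changes its carbon partner: the C4-C7 bond breaks and the C4-C8 bond forms, and the whole amide group ends up at the other end of the chain. The C8-C1 bond drops to a single bond and the C1-N5 bond rises to a double bond. In the product C8 is a saturated carbon with the amide group, the hydroxyl group and one hydrogen. N5 now stands between two double bonds and bears a formal positive charge, and C7, left with its methyl group, bears a formal negative charge. Both barriers count from the minimum at the reactant end of the path, at B3LYP-D3(BJ)/def2-SVP in the gas phase, with geometries and harmonic frequencies of that level; in this class one molecule passes through the saddle point. Zero-point energy is what a molecule's vibrations keep at absolute zero; a barrier takes in its change from starting point to saddle point. This step's barrier is 55.7 kcal/mol in electronic energy and 53.7 kcal/mol with zero-point energy: a correction of -2.0 kcal/mol. 36 steps of the class are counted: their median correction is -2.8 kcal/mol, and four of five run from -3.6 kcal/mol to -1.4 kcal/mol; this step's correction lies inside that range. On a further step of the class take 2.8 kcal/mol off the electronic barrier and keep a margin of 1.4 kcal/mol: that held in at least four of five counted steps. Checked on this step itself: 52.9 kcal/mol from the rule, 53.7 kcal/mol from the calculation, a distance of 0.8 kcal/mol, inside the margin.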